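What barrier does the step `O=c1o[cH:3][cH:2][cH:5][cH:1]1.CCO[C:6](C)=[CH2:4]>>CCO[C@@:6]1(C)[C@H:3]2OC(=O)[C@H:1]([CH:5]=[CH:2]2)[CH2:4]1` have at each level of theory in the calculation, and how far does each number lie from the one at the level of the geometry?

Two bonds have to be made, C1-C4 and C3-C6, and the drawing shows none that breaks. On the pyrone, C1 is the ring carbon bonded to the carbonyl carbon, and C3 is the ring carbon bonded to the ring oxygen. On the alkene, C4 is the methylene end, and C6 is the other end, which carries the ethoxy group and a methyl group. With the double bonds of the pyrone written out, C1-C5 and C2-C3 each drop to a single bond and C5-C2 rises to a double bond. C4-C6 drops to a single bond as well. The product holds a six-membered ring of C1, C5, C2, C3, C6 and C4, and the ester group of the pyrone stays whole and bridges C1 and C3. As drawn, from left to right, this step is a Diels-Alder reaction of a 2-pyrone with an alkene.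

The saddle point and the minima on both sides were optimised at B3LYP-D3(BJ)/def2-SVP, and every other level is a single point on those structures. How high is the barrier at the level of the geometry, and what is the reaction energy there? What does each other level give on the same structures?

Energies now enter the answer, and unless something else is named, an energy here is an electronic energy at B3LYP-D3(BJ)/def2-SVP in the gas phase, and a barrier is counted from the separated molecules. For the saddle point, the calculation finds a 21.3 kcal/mol barrier at B3LYP-D3(BJ)/def2-SVP in the gas phase, in electronic energy, above the separated molecules. The two sides of the step are separated by a -19.1 kcal/mol reaction energy at B3LYP-D3(BJ)/def2-SVP in the gas phase, in electronic energy, between the separate, relaxed molecules of the two sides.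

What happens to these two numbers when the basis set alone changes? The single point with the same functional yields a 26.5 kcal/mol barrier at B3LYP-D3(BJ)/def2-TZVP//B3LYP-D3(BJ)/def2-SVP in the gas phase, in electronic energy, above the separated molecules. For the two sides it yields a -12.1 kcal/mol reaction energy at B3LYP-D3(BJ)/def2-TZVP//B3LYP-D3(BJ)/def2-SVP in the gas phase, in electronic energy, between the separate, relaxed molecules of the two sides. Going from B3LYP-D3(BJ)/def2-SVP to B3LYP-D3(BJ)/def2-TZVP//B3LYP-D3(BJ)/def2-SVP, in electronic energy in the gas phase, raises the barrier, counted from the separated molecules, by 5.2 kcal/mol.

Two further single points keep that basis set and change the functional. What does the first of them give? Its saddle point stands at a 26.1 kcal/mol barrier at M06-2X/def2-TZVP//B3LYP-D3(BJ)/def2-SVP in the gas phase, in electronic energy, above the separated molecules. Its two sides are separated by a -20.2 kcal/mol reaction energy at M06-2X/def2-TZVP//B3LYP-D3(BJ)/def2-SVP in the gas phase, in electronic energy, between the separate, relaxed molecules of the two sides. Going from B3LYP-D3(BJ)/def2-SVP to M06-2X/def2-TZVP//B3LYP-D3(BJ)/def2-SVP, in electronic energy in the gas phase, raises the barrier, counted from the separated molecules, by 4.8 kcal/mol.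

And the remaining level? Here the saddle point stands at a 22.6 kcal/mol barrier at PBE0-D3(BJ)/def2-TZVP//B3LYP-D3(BJ)/def2-SVP in the gas phase, in electronic energy, above the separated molecules. The two sides are separated by a -23.0 kcal/mol reaction energy at PBE0-D3(BJ)/def2-TZVP//B3LYP-D3(BJ)/def2-SVP in the gas phase, in electronic energy, between the separate, relaxed molecules of the two sides. Going from B3LYP-D3(BJ)/def2-SVP to PBE0-D3(BJ)/def2-TZVP//B3LYP-D3(BJ)/def2-SVP, in electronic energy in the gas phase, raises the barrier, counted from the separated molecules, by 1.3 kcal/mol.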